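The reactant `CC1(C)CO[CH:4]=[N:2]1` is a five-membered ring in which C4 lies between the ring oxygen and N2. C4 is drawn with a double bond to N2 and carries H4 as its only substituent. N2 is joined on its other side to a ring carbon that bears two methyl groups, and a methylene group links that carbon to the oxygen. In the product `CC1(C)C[O+]=[C-:4][NH:2]1` the ring is intact, the former H4 sits on N2, and C4 is left with two neighbours only, drawn with a negative formal charge beside a positively charged oxygen. Two bonds change as drawn: N2-H4 forms and C4-H4 breaks. The atoms C4, N2 and H4 make up a ring of three atoms at the transition state.

From the structures one would expect a hydrogen shift between two directly bonded atoms. The forecaster reasoned that such a hydrogen would have to bridge C4 and N2 with both partial bonds present at once, so that the two bonds would change in the same window. It reasoned that this bridge would leave room for a single stage. The forecaster judged the divalent carbon to be a costly arrangement next to the intact double bond, and it therefore expected a transition state close to the product in character. The barrier was expected to combine the cost of the bridged hydrogen with the energy of the product side, and should accordingly be very high.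

To follow the path two conventions are needed: energies are given in electronic energy at B3LYP-D3(BJ)/def2-SVP in the gas phase, unless something else is named, and a barrier is counted from the minimum at the reactant end of the path, and the bond orders are of Wiberg's kind, in the IAO basis. The place to look is the triangle of C4, N2 and H4, near the start of the bond changes: at 8% of the stretch of the path in which the bonds change the electronic energy at B3LYP-D3(BJ)/def2-SVP in the gas phase is 53.5 kcal/mol above the minimum at the reactant end of the path, with N2-H4 at 1.58 Å (bond order 0.08), C4-H4 at 1.15 Å (0.83). The next thing to look at is the position of H4 between its two partners near the top of the profile: at 48% of that stretch the energy is 71.2 kcal/mol, with N2-H4 at 1.25 Å (bond order 0.45), C4-H4 at 1.30 Å (0.43). Where does the saddle point itself lie? The calculation finds that the transition state comes at 44% of the stretch of the path in which the bonds change. On the position: the blind forecast that the transition state would be late does not hold: judged by how far the bond changes have come, the transition state is central. How far has each of the two bonds come there? According to the bond orders, at the transition state, C4-H4 and N2-H4 are about equally far along. The midpoints of the two changes can also be located: C4-H4 is half changed at 46% of the stretch of the path in which the bonds change, and N2-H4 is half changed at 49% of that stretch. On the sequence: the blind forecast that the two bonds would change together along the path is left without a verdict here. On the shape of the profile: the forecast that the path would run in one stage holds: the path has a single stage. What remains is the height of the climb, for which the calculation gives a 71.5 kcal/mol barrier in electronic energy above the minimum at the reactant end of the path at B3LYP-D3(BJ)/def2-SVP in the gas phase. On the same geometries, a second functional gives a 70.0 kcal/mol barrier in electronic energy above the minimum at the reactant end of the path at ωB97M-V/def2-TZVP//B3LYP-D3(BJ)/def2-SVP in the gas phase. On the height: the blind forecast of 78.0 kcal/mol for the barrier in electronic energy above the minimum at the reactant end of the path at B3LYP-D3(BJ)/def2-SVP in the gas phase came out 6.5 kcal/mol too high.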